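The bonds to be made and broken carry their atom labels in the reaction as drawn: `COC(=O)[c:6]1c(=O)o[cH:5][cH:9][cH:1]1.CNC(=O)[CH:8]=[CH2:2]>>CNC(=O)[C@@H:8]1[C@@H:5]2OC(=O)[C@@:6](C(=O)OC)([CH:1]=[CH:9]2)[CH2:2]1`. As drawn, from left to right, this step is a Diels-Alder reaction of a 2-pyrone with an alkene. Two bonds form, C6-C2 and C5-C8, and the drawing marks no bond as breaking outright; the remaining changes are changes of bond type among the same atoms.

The pyrone `COC(=O)[c:6]1[cH:1][cH:9][cH:5]oc1=O` is a six-membered ring of five carbons and one oxygen. A lactone carbonyl carbon stands next to that oxygen in the ring, and the ring carbon beside the carbonyl carbon bears a methyl ester group. That substituted ring carbon is C6. It carries no hydrogen, and its ring neighbours are the lactone carbonyl carbon and C1. At the other end of the reacting run of four ring carbons lies C5, which bears one hydrogen and is bonded to the ring oxygen and to C9. Between these two ends stand C1 and C9, each with one hydrogen and no substituent.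

The alkene `[CH2:2]=[CH:8]C(=O)NC` is the partner. Its carbon C2 is an unsubstituted methylene end with two hydrogens. Its other carbon, C8, bears one hydrogen and the carbonyl carbon of an amide group, whose nitrogen holds one hydrogen and one methyl group.

The two new bonds pair these atoms in one way. C6-C2 joins the ester-bearing ring carbon to the methylene end. C5-C8 joins the ring carbon next to the ring oxygen to the amide-bearing alkene carbon. In the same step C2-C8 drops to a single bond. Within the pyrone, C6-C1 drops to a single bond, C9-C5 drops to a single bond, and C1-C9 rises to a double bond.

The product `CNC(=O)[C@H:8]1[CH2:2][C@:6]2(C(=O)OC)[CH:1]=[CH:9][C@H:5]1OC2=O` is a bridged bicyclic lactone. C6 and C5 are its bridgeheads, and three bridges link them: C1 and C9, now joined by the double bond; C2 and C8; and the lactone carbonyl carbon with the ring oxygen. C6 keeps its methyl ester group and now has four carbon neighbours. C8 keeps its amide group and its hydrogen, and stands between C2 and C5. C2 is a methylene group between C6 and C8.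

A bond's progress is the share made of its change in Wiberg bond order from end to end of the path; the energies, electronic, in the gas phase, at B3LYP-D3(BJ)/def2-SVP, count from the complex of the two partners. The step has a barrier of 23.3 kcal/mol and a reaction energy of -15.6 kcal/mol. The saddle point has C6-C2 at 2.22 Å (bond order 0.37) and C5-C8 at 2.13 Å (bond order 0.41). There the two forming bonds have come 41% of their way on the mean; in its class, 181 steps computed alike, the median is 40% and eight of ten lie between 37% and 43%: this step lies inside that span. Of these steps the half with a reaction energy of -14.4 kcal/mol or under has its saddle points at a median of 40%, the other half at 41%: within a point of each other: in this class the two halves do not part; this step is of the more downhill half. The 167 classes computed alike, cut in three by their median reaction energies: in the most downhill third (-107.9 kcal/mol to -35.0 kcal/mol) the classes' saddle points lie at a median of 26%, in the middle third at 39%, in the third at the uphill end (-7.8 kcal/mol to +38.4 kcal/mol) at 51%; this step's class, at -14.4 kcal/mol, is of the middle third; for related steps textbooks know this direction, the more downhill the earlier the saddle point, as the Hammond postulate. On a next step of this step's class allow for 3 points to either side of the class's median: eight of ten or more of its steps lie within that. For steps of this kind the more reliable ωB97M-V/def2-TZVP puts the reaction energy about 7 kcal/mol lower than B3LYP-D3(BJ)/def2-SVP does, which would make it about -23 kcal/mol for this step. At ωB97M-V/def2-TZVP the median reaction energy for this step's class would be about -21 kcal/mol in place of -14.4 kcal/mol.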